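The groups on and next to the reacting atoms can be read from the drawing: `[CH:7]#[N+:3][CH2-:6].COC(=O)OC[C:9]#[CH:4]>>COC(=O)OC[C:9]1=[CH:4][CH2:6][N:3]=[CH:7]1`. The step drawn here, read from left to right, is a 1,3-dipolar cycloaddition of a nitrile ylide to an alkyne. The nitrile ylide is a chain of three heavy atoms, with N3 in the middle bearing the formal positive charge. C7 at one end carries one hydrogen; C6 at the other end is a methylene end with the formal negative charge. The alkyne has one hydrogen on C4. Its other carbon, C9, carries a methylene group whose oxygen belongs to a methyl carbonate group. Two bonds form. C7-C9 joins the ylide carbon with one hydrogen to the alkyne carbon with the side chain, and C6-C4 joins the methylene end to the alkyne carbon with the hydrogen. These two bonds close a five-membered ring of C9, C4, C6, N3 and C7. C9-C4, a triple bond in the alkyne, stands as a double bond in the product, and the carbon-nitrogen triple bond of the ylide also stands there as a double bond. The product bears no formal charge. Every structure stays as optimised in the gas phase; a solvent model changes the energy alone; all barriers rest on electronic energies from B3LYP-D3(BJ)/def2-SVP; barriers are heights above the separated molecules. For this step the calculation gives a barrier of 3.6 kcal/mol in the gas phase and of 4.5 kcal/mol in a conductor-like polarizable continuum model of toluene, a shift of +0.9 kcal/mol with the change of medium. Across the 305 steps counted in this class, the median of the shifts is +1.0 kcal/mol, and +0.6 kcal/mol to +1.4 kcal/mol is the span of eight in ten; this step is one of the counted; it lies within that span. Turning to a further step of this class, its barrier in the gas phase plus 1.0 kcal/mol stands for the one in the conductor-like model of toluene; the margin that goes with the estimate is 0.4 kcal/mol, the span's greatest distance from the median; what the margin covers is the shift's spread among the counted steps, not a model's error. This step's barrier by the rule is 3.6 kcal/mol plus 1.0 kcal/mol, which is 4.6 kcal/mol, and the calculation in the conductor-like model of toluene has 4.5 kcal/mol, and that leaves 0.1 kcal/mol, inside the margin; had nothing been added, 0.9 kcal/mol would lie between the two.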